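Which bonds change in the reaction `O=[N+]([O-])c1cccc([N:1]=[N+:2]=[N-:7])c1.C[C:8]#[C:3]Br>>C[c:8]1[n:1](-c2cccc([N+](=O)[O-])c2)[n:2][n:7][c:3]1Br`, and where does its barrier stand among the steps of its class?

As drawn, from left to right, this step is a 1,3-dipolar cycloaddition of an azide to an alkyne.

Two bonds have to be made, N1-C8 and N7-C3, and no bond is broken outright. N1-N2, N2-N7 and C8-C3 stay in place, and the bond order of each goes down.

One reactant is an aryl azide. Its benzene ring carries the azide chain on one carbon and a nitro group on a carbon meta to it. The chain is three nitrogens in a row: N1 is bonded to the ring; N2 stands in the middle, drawn with a formal plus charge and a double bond to each neighbour; N7 stands at the end, drawn with a formal minus charge and bearing no substituent.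

The other reactant is a three-carbon alkyne. Its triple bond joins C8, which bears a methyl group, to C3, which bears a bromine atom. Neither of these two carbons carries a hydrogen.

The azide reacts at its two end atoms, N1 and N7, and the alkyne at both of its triple-bonded carbons. The aryl-bearing nitrogen N1 meets the methyl-bearing carbon C8, and the end nitrogen N7 meets the bromine-bearing carbon C3. New in the product is a five-membered ring of three adjacent nitrogens and two carbons, closed by N1-C8 and N7-C3. N1 now bears the aryl group and two ring bonds, and N7 is now bonded to C3.

The geometries come from B3LYP-D3(BJ)/def2-SVP; the barriers, electronic energies in the gas phase, count from the separated molecules.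

This step's barrier reads 15.5 kcal/mol at B3LYP-D3(BJ)/def2-SVP and 18.4 kcal/mol at B3LYP-D3(BJ)/def2-TZVP, a move by +2.9 kcal/mol.

The 125 steps of its class computed alike show +3.6 kcal/mol in the median for that change, eight of ten between +3.0 kcal/mol and +4.8 kcal/mol: this step lies under the lower end of that span.

A next step of this class computed alike: its barrier at B3LYP-D3(BJ)/def2-SVP plus the class's median, give or take 1.2 kcal/mol, is what to expect at B3LYP-D3(BJ)/def2-TZVP: it held in eight of ten or more of these steps.

For this step the sum is 19.1 kcal/mol and the barrier at B3LYP-D3(BJ)/def2-TZVP 18.4 kcal/mol: 0.7 kcal/mol apart, within the allowance.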